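In `[CH2:9]=[N+:2]=[N-:4].C[C:5](C)=[N:8]C1CC1>>C[C:5]1(C)[CH2:9][N:2]=[N:4][N:8]1C1CC1`, two bonds have to be made: C9-C5 and N4-N8. C9 is the methylene carbon of the diazo compound; C5 is the imine carbon, bearing two methyl groups; N4 is the terminal nitrogen; and N8 is the imine nitrogen, bearing the cyclopropyl group. Nothing is drawn as breaking outright: C9-N2 drops to a single bond, and C5-N8 drops to a single bond. The new bonds close a ring of five atoms, C5, C9, N2, N4 and N8, in `CC1(C)CN=NN1C1CC1`. As drawn, from left to right, this step is a 1,3-dipolar cycloaddition of a diazo compound to an imine.

How high is the barrier to this ring, and what does that word cover once the kind of energy, the level of theory and the medium change in turn? An answer needs a convention: unless the sentence names something else, read every energy as electronic energy at ωB97M-V/def2-TZVP on geometries from B3LYP-D3(BJ)/def2-SVP in the gas phase and every barrier as measured from the separated molecules. In the calculation, the saddle point, where the reacting atoms form a ring of five atoms, has a barrier of 22.6 kcal/mol above the separated molecules, in electronic energy at ωB97M-V/def2-TZVP//B3LYP-D3(BJ)/def2-SVP in the gas phase.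

Now the kind of energy, beginning from this bare electronic value. Zero-point energy comes in first, and the computed step then has a barrier of 24.6 kcal/mol above the separated molecules, in electronic energy with zero-point energy at ωB97M-V/def2-TZVP//B3LYP-D3(BJ)/def2-SVP in the gas phase. The enthalpy of activation is the difference in enthalpy between the saddle point and the separated molecules. For this step the calculation finds a barrier of 23.4 kcal/mol above the separated molecules, in enthalpy at ωB97M-V/def2-TZVP//B3LYP-D3(BJ)/def2-SVP in the gas phase. Free energy is the next kind, and here the computed step has a barrier of 36.9 kcal/mol above the separated molecules, in free energy (harmonic, 1 atm) at ωB97M-V/def2-TZVP//B3LYP-D3(BJ)/def2-SVP in the gas phase. The treatment of the low modes is the next choice, and it gives a barrier of 37.0 kcal/mol above the separated molecules, in free energy (low modes after Grimme, 1 atm) at ωB97M-V/def2-TZVP//B3LYP-D3(BJ)/def2-SVP in the gas phase. The standard state is the last choice of this kind. Changing it gives a barrier of 35.0 kcal/mol above the separated molecules, in free energy (harmonic, 1 M) at ωB97M-V/def2-TZVP//B3LYP-D3(BJ)/def2-SVP in the gas phase. With the low modes treated as before, that change gives a barrier of 35.1 kcal/mol above the separated molecules, in free energy (low modes after Grimme, 1 M) at ωB97M-V/def2-TZVP//B3LYP-D3(BJ)/def2-SVP in the gas phase.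

The kind of energy now stays electronic and the structures stay fixed, while the level changes. Level after level on the same structures (the saddle point and the minima on both sides, from B3LYP-D3(BJ)/def2-SVP), the barrier in electronic energy above the separated molecules in the gas phase reads 19.7 kcal/mol at B3LYP-D3(BJ)/def2-SVP, 22.1 kcal/mol at B3LYP-D3(BJ)/def2-TZVP, 22.1 kcal/mol at M06-2X/6-311+G(d,p), 24.9 kcal/mol at ωB97X-D/def2-TZVP and 22.6 kcal/mol at ωB97M-V/def2-TZVP.

The medium is the final setting. Acetonitrile comes first: going from the gas phase to the SMD (solvation model based on density) continuum model of acetonitrile at B3LYP-D3(BJ)/def2-SVP, in electronic energy, moves the barrier, counted from the separated molecules, by 0.6 kcal/mol: the two values count as about the same. For toluene, going from the gas phase to the SMD (solvation model based on density) continuum model of toluene at B3LYP-D3(BJ)/def2-SVP, in electronic energy, moves the barrier, counted from the separated molecules, by 0.0 kcal/mol: the two values count as about the same.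

The step ends with a -17.5 kcal/mol reaction energy between the minima at the two ends of the path, in electronic energy at B3LYP-D3(BJ)/def2-SVP in the gas phase. The path closes on a -22.7 kcal/mol reaction energy between the minima at the two ends of the path, in electronic energy at ωB97M-V/def2-TZVP//B3LYP-D3(BJ)/def2-SVP in the gas phase.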